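Both reactions start from the same aryl azide, `[N-]=[N+]=Nc1ccc(F)cc1`, and a terminal alkyne. One alkyne is `C#CCOC(F)(F)F`, the other is `C#CCC(F)F`. The step as drawn for the first pair is `Fc1ccc([N:4]=[N+:7]=[N-:8])cc1.FC(F)(F)OC[C:1]#[CH:3]>>Fc1ccc(-[n:4]2[n:7][n:8][c:1](COC(F)(F)F)[cH:3]2)cc1`: N4 bonds to C3, the alkyne end that carries hydrogen, and N8 bonds to C1, the inner alkyne carbon. Two bonds form, N4-C3 and N8-C1. C1 carries a methylene in both alkynes. Beyond that methylene comes the change: the trifluoromethoxy group in one member, the difluoromethyl group in the other. The varied group stands on the atom next to C1, and on no reacting atom.

From these structures the forecaster reasoned that both groups would act by induction through the methylene. It expected the oxygen on the methylene to withdraw strongly and to leave the alkyne slightly more electron-poor at C1 and C3. That should give a marginally more favourable frontier interaction for the trifluoromethoxy member. The forecaster concluded that an effect passed through a saturated methylene should be small. It expected the two barriers to come out about the same with a narrow margin for the trifluoromethoxy member.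

For the energies, the level is ωB97M-V/def2-TZVP//B3LYP-D3(BJ)/def2-SVP in the gas phase, the energies are given in electronic energy and a barrier is counted from the separated molecules, unless something else is named. The blind forecast that the two barriers would come out about the same does not hold: the barrier in electronic energy above the separated molecules at ωB97M-V/def2-TZVP//B3LYP-D3(BJ)/def2-SVP in the gas phase for the difluoromethyl member, 19.7 kcal/mol, is higher than that for the trifluoromethoxy member, 17.7 kcal/mol. On the size of the gap, the blind forecast of 0.4 kcal/mol for the gap between the two barriers in electronic energy above the separated molecules at ωB97M-V/def2-TZVP//B3LYP-D3(BJ)/def2-SVP in the gas phase came out 1.6 kcal/mol too small. Counted member against member, the barrier in electronic energy above the separated molecules at ωB97M-V/def2-TZVP//B3LYP-D3(BJ)/def2-SVP in the gas phase of the difluoromethyl member lies 2.0 kcal/mol above that of the trifluoromethoxy member.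

Next come the transition states themselves. Charges are IAO charges and bond orders are Wiberg bond orders in the IAO basis, at B3LYP-D3(BJ)/def2-SVP. The varied group stands one carbon from C1. The bond to ask about next is N8-C1, and then N4-C3. N4-C3 and N8-C1 are about equally far along at the transition state of the trifluoromethoxy member. At the transition state of the difluoromethyl member, N8-C1 and N4-C3 are about equally far along. Along the path, the transition state is early in both members. The two members are about the same in the share of its change in bond order that N4-C3 has made, the share of its change in bond order that N8-C1 has made, the charge on N4, the charge on N8 and the charge on C3, all at the transition state.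

The atom that carries the arm shows C1 with a charge of -0.06 e at the transition state of the trifluoromethoxy member, next to C1 with a charge of -0.04 e at the transition state of the difluoromethyl member.

As for where the step ends, the reaction energy in electronic energy between the separate, relaxed molecules of the two sides at ωB97M-V/def2-TZVP//B3LYP-D3(BJ)/def2-SVP in the gas phase for the trifluoromethoxy member, -74.4 kcal/mol, and that for the difluoromethyl member, -73.7 kcal/mol, are about the same. For a second reading of the barriers, the barrier in electronic energy above the separated molecules at B3LYP-D3(BJ)/def2-SVP in the gas phase for the trifluoromethoxy member, 12.1 kcal/mol, is lower than that for the difluoromethyl member, 13.7 kcal/mol.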